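I start at the reactant end, with every bond as drawn. The molecule is `Cc1ccc([S@:7]([CH2:8][CH:5]=[CH2:6])=[O:9])cc1`. S7 carries three things: the tolyl ring, the oxygen O9, and an allyl chain. The chain is attached through the methylene C8. C8 is bonded to C5, and C5 is doubly bonded to the terminal carbon C6.

Now the product, `Cc1ccc([S:7][O:9][CH2:6][CH:5]=[CH2:8])cc1`. Here S7 keeps the tolyl ring and O9. The allyl chain hangs on O9, and it hangs there through C6. I commit to the bookkeeping. C6-O9 forms. C8-S7 breaks. The double bond moves along the chain: C6-C5 drops to a single bond, C5-C8 rises to a double bond. S7-O9 drops to a single bond. Whole reaction: `Cc1ccc([S@:7]([CH2:8][CH:5]=[CH2:6])=[O:9])cc1>>Cc1ccc([S:7][O:9][CH2:6][CH:5]=[CH2:8])cc1`.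

I count the reacting atoms: S7, C8, C5, C6, O9. They make a ring of five atoms at the transition state. One end of the allyl chain lets go of sulfur, the other end takes hold of oxygen.

My questions. Where do the atoms stand at the start of the stretch in which the bonds change? Do the two bonds at the chain ends change together, or one after the other? Where on the path does the transition state lie? How high is the barrier? Where does the path end in energy?

I need conventions before any number. For the energies: barriers are counted from the minimum at the reactant end of the path; unless something else is named they are given in electronic energy, in the gas phase, at B3LYP-D3(BJ)/def2-SVP. For the bonds: by bond order is meant the Wiberg bond order in the IAO basis, by charge the IAO charge.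

I look at the start of the stretch and watch the two ends of the chain, the gap from C6 to O9 and the bond from C8 to S7. In the calculation, at 2% of the stretch of the path in which the bonds change the electronic energy at B3LYP-D3(BJ)/def2-SVP in the gas phase is 2.9 kcal/mol above the minimum at the reactant end of the path, with C6-O9 at 2.65 Å (bond order 0.06), C8-S7 at 1.98 Å (0.72).

Next I want the sequence of the two. The computed path settles it: along the path C6-O9 lags behind C8-S7. I can pin each of them to a place. For the bond to sulfur, C8-S7 is half changed at 44% of the stretch of the path in which the bonds change. For the bond to oxygen, C6-O9 is half changed at 63% of that stretch.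

Now the top. As for its place, the transition state lies at 52% of that stretch. What does it cost to get there? The path's own answer is a barrier in electronic energy above the minimum at the reactant end of the path at B3LYP-D3(BJ)/def2-SVP in the gas phase that comes to 11.7 kcal/mol. On the same geometries, the second method yields a barrier in electronic energy above the minimum at the reactant end of the path at ωB97M-V/def2-TZVP//B3LYP-D3(BJ)/def2-SVP in the gas phase that comes to 24.2 kcal/mol. I keep both numbers side by side and move on.

One thing is left, the product end. I look again at the same two contacts, C6 against O9 and C8 against S7, and at the energy there. The optimised path closes like this: at 100% of the stretch of the path in which the bonds change the electronic energy at B3LYP-D3(BJ)/def2-SVP in the gas phase is 2.0 kcal/mol below the minimum at the reactant end of the path, with C6-O9 at 1.48 Å (bond order 0.88), C8-S7 at 2.89 Å (0.04).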